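`N#C[C:9]1=[CH:7][CH:6]=[CH:1]CC1.COC(=O)[C:5]#[C:4]C`

The bonds we have to make are C9-C4 and C1-C5, and we write the whole step like this: `N#C[C:9]1=[CH:7][CH:6]=[CH:1]CC1.COC(=O)[C:5]#[C:4]C>>COC(=O)[C:5]1=[C:4](C)[C@@:9]2(C#N)CC[C@@H:1]1[CH:6]=[CH:7]2`. C9, C7, C6 and C1 are four ring carbons in a row, with double bonds at C9-C7 and C6-C1, and C9 carries the cyano group. The two methylene carbons of that ring stay outside the bonds that change. The alkyne carbons are C4 and C5; C4 bears the methyl group and C5 the ester group. No bond has to break outright. C9-C7 drops to a single bond, C6-C1 drops to a single bond, and C7-C6 rises to a double bond. C4-C5, a triple bond as drawn on the left, is a double bond in the product. At the saddle point the reacting atoms form a ring of six atoms.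

As drawn, from left to right, this step is a Diels-Alder reaction with an alkyne as the dienophile. Turning an acyl group about its bond to the alkyne carbon can give more than one saddle point, and only one of them is given here, so its barrier is not shown to be the lowest; in a check of twelve reactions of ester and ketone alkynes (b3lyp-d3bj with def2-svp, three starts each, one group turned) two or three were found, the next about as high as the lowest on ten.

We optimise the saddle point and the minima on both sides at B3LYP-D3(BJ)/def2-SVP, and every other level on our board is a single point on those geometries. How high is the barrier at this saddle point? How large is the reaction energy? And how far do these two numbers differ from level to level?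

The setting, unless another is named: electronic energy, B3LYP-D3(BJ)/def2-SVP, the gas phase, with a barrier measured from the separated molecules. We begin where the optimisation was done, and the calculation gives a 14.7 kcal/mol barrier at B3LYP-D3(BJ)/def2-SVP in the gas phase, in electronic energy, above the separated molecules. Beside it stands a -50.1 kcal/mol reaction energy at B3LYP-D3(BJ)/def2-SVP in the gas phase, in electronic energy, between the separate, relaxed molecules of the two sides.

Now we take the other levels, one name after another. Next in line, the calculation has a 26.4 kcal/mol barrier at B3LYP/def2-SVP//B3LYP-D3(BJ)/def2-SVP in the gas phase, in electronic energy, above the separated molecules. With it comes a -38.3 kcal/mol reaction energy at B3LYP/def2-SVP//B3LYP-D3(BJ)/def2-SVP in the gas phase, in electronic energy, between the separate, relaxed molecules of the two sides. From B3LYP-D3(BJ)/def2-SVP to B3LYP/def2-SVP//B3LYP-D3(BJ)/def2-SVP the barrier, counted from the separated molecules, rises by 11.7 kcal/mol; both barriers are in electronic energy in the gas phase.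

We change the basis set next, and the result is a 25.8 kcal/mol barrier at B3LYP/6-31G(d)//B3LYP-D3(BJ)/def2-SVP in the gas phase, in electronic energy, above the separated molecules. Beside it we write a -37.9 kcal/mol reaction energy at B3LYP/6-31G(d)//B3LYP-D3(BJ)/def2-SVP in the gas phase, in electronic energy, between the separate, relaxed molecules of the two sides. From B3LYP-D3(BJ)/def2-SVP to B3LYP/6-31G(d)//B3LYP-D3(BJ)/def2-SVP the barrier, counted from the separated molecules, rises by 11.1 kcal/mol; both barriers are in electronic energy in the gas phase.

Another functional comes up now, and the computed figure is a 19.7 kcal/mol barrier at ωB97X-D/def2-SVP//B3LYP-D3(BJ)/def2-SVP in the gas phase, in electronic energy, above the separated molecules. Next to it goes a -56.2 kcal/mol reaction energy at ωB97X-D/def2-SVP//B3LYP-D3(BJ)/def2-SVP in the gas phase, in electronic energy, between the separate, relaxed molecules of the two sides. From B3LYP-D3(BJ)/def2-SVP to ωB97X-D/def2-SVP//B3LYP-D3(BJ)/def2-SVP the barrier, counted from the separated molecules, rises by 5.0 kcal/mol; both barriers are in electronic energy in the gas phase.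

Last comes a level with its own functional and its own basis set, and the calculation finds a 20.8 kcal/mol barrier at ωB97M-V/def2-TZVP//B3LYP-D3(BJ)/def2-SVP in the gas phase, in electronic energy, above the separated molecules. Its partner on the board is a -51.6 kcal/mol reaction energy at ωB97M-V/def2-TZVP//B3LYP-D3(BJ)/def2-SVP in the gas phase, in electronic energy, between the separate, relaxed molecules of the two sides. From B3LYP-D3(BJ)/def2-SVP to ωB97M-V/def2-TZVP//B3LYP-D3(BJ)/def2-SVP the barrier, counted from the separated molecules, rises by 6.1 kcal/mol; both barriers are in electronic energy in the gas phase.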